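`c1ccc(C[C@H:7]2[CH:8]=[CH:2][CH2:5]2)cc1>>c1ccc(C/[CH:7]=[CH:8]/[CH:2]=[CH2:5])cc1` and `CC(C)O[C@H:7]1[CH:8]=[CH:2][CH2:5]1>>CC(C)O/[CH:7]=[CH:8]/[CH:2]=[CH2:5]`.

Each of the two reactions drawn here, read from left to right, is an electrocyclic ring opening of a cyclobutene.

The single change between the two structures is the group on C7: a benzyl group in the benzyl member, bonded through its methylene carbon, and an isopropoxy group in the isopropoxy member, bonded through its oxygen. Each reactant is a cyclobutene, a four-membered ring of C7, C8, C2 and C5. C8 and C2 share the ring double bond, C5 is a methylene carbon, and C7 is a stereocentre bearing one hydrogen and the varied group. The bond changes are the same in both members. The ring single bond C7-C5 breaks, and no bond forms between atoms that were previously unconnected. C8-C2 drops to a single bond. C7-C8 rises to a double bond, and C2-C5 rises to a double bond. The varied group stands directly on C7, an atom that loses a bond in the ring opening. Each product is an open-chain diene with the atoms C7, C8, C2 and C5 in a row. C5 is its methylene end, and the varied group stands on the other end, C7, drawn trans to C2 across C7-C8.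

Every barrier below is an electronic energy in the gas phase; two barriers that lie 1.0 kcal/mol or less apart count as too close to call; the energies at both levels rest on the geometries optimised at B3LYP-D3(BJ)/def2-SVP; either member's barrier starts from the reactant at its lowest located minimum.

The barriers at B3LYP-D3(BJ)/def2-SVP are 33.4 kcal/mol for the benzyl member and 23.1 kcal/mol for the isopropoxy member; the gap is 10.3 kcal/mol, and the lower barrier is the isopropoxy member's.

At B3LYP-D3(BJ)/def2-TZVP, the benzyl member has a barrier of 31.2 kcal/mol and the isopropoxy member one of 21.9 kcal/mol, a gap of 9.3 kcal/mol with the isopropoxy member as the lower.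

With the change of level the benzyl member's barrier moves by -2.2 kcal/mol and the isopropoxy member's by -1.2 kcal/mol; with its sign, as the isopropoxy member's barrier less the benzyl member's, the gap reads -10.3 kcal/mol and then -9.3 kcal/mol: a move of 1.0 kcal/mol.

For the 177 pairs counted in this class, which 120 reactions make up, barriers move by 2.2 kcal/mol in the median, gaps by 0.1 kcal/mol, each taken without its sign; in eight of ten pairs the gap moves by 0.4 kcal/mol at most; of the 110 pairs whose gap is called at B3LYP-D3(BJ)/def2-SVP, the order is kept at B3LYP-D3(BJ)/def2-TZVP by 98, turned round by none and too close to call for 12; the count holds this pair too.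

Where a further pair of the class comes in, carry the gap over from B3LYP-D3(BJ)/def2-SVP to B3LYP-D3(BJ)/def2-TZVP unchanged and allow 0.4 kcal/mol, which covers eight cases of ten; a barrier by itself moves by 2.2 kcal/mol in the median, at least twice as far as a gap (0.1 kcal/mol); how true either level is lies outside these numbers.

The gap of this pair moves by 1.0 kcal/mol, which lies beyond the 0.4 kcal/mol of eight in ten; the pair's order holds: the isopropoxy member has the lower barrier at B3LYP-D3(BJ)/def2-SVP and at B3LYP-D3(BJ)/def2-TZVP.

How often such an estimate holds was counted on some computed cases of the class; for further cases it may hold less often.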